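Notes to self, one step. The drawn reaction: `c1(-c2c(cccc2)OC)c2c(cccc2)nc(NC(=O)c2ccc(cc2)-[c:9]2[n:2][n:6][c:4]([n:5][n:11]2)C)n1.[CH2:7]=[CH:1]OC>>c12ccccc1c(nc(n2)NC(=O)c1ccc([C@:9]23[CH2:7][C@@H:1](OC)[C@@:4]([N:6]=[N:2]2)(C)[N:5]=[N:11]3)cc1)-c1c(cccc1)OC`.

The substrate carries a six-membered ring of four nitrogens and two carbons. In that ring C9 bears the aryl group and C4 bears a methyl group, with N2 and N6 on one side and N11 and N5 on the other. In the methyl vinyl ether, C1 carries the methoxy group and C7 is the terminal methylene. Two bonds form, C9-C7 and C4-C1. C7-C1 drops to a single bond, as do C9-N2, C9-N11, N6-C4 and C4-N5, while N2-N6 and N5-N11 rise to double bonds. The product holds all four nitrogens.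

In kind, the step is a cycloaddition of an alkene to a tetrazine, as far as the bicycle that still holds nitrogen.

The forecast comes here, ahead of any numbers. The forecaster saw the structures, the changing bonds, the method and the questions, but no number. The forecaster reasoned that the methoxy group would push electron density onto C7. It expected C7 to attack C9 as the nucleophilic carbon of the alkene. The forecaster argued that C9 would be the better electrophilic site, on the mistaken premise that the aryl group with its para amide carbonyl could take up developing negative charge; attack at C9 puts that charge on the tetrazine nitrogens and C4, out of conjugation with the aryl group. The forecaster thought that the methyl group on C4 would donate slightly. The forecaster expected some cationic, oxygen-stabilised character on C1, and that C4-C1 would stay well behind C9-C7. The forecaster pictured a concerted, clearly asynchronous transition state with C9-C7 shorter than C4-C1.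

For the barrier, the forecaster judged that distortion of the ring would cost energy. It reasoned that the aryl substituent and the donor on the alkene would lower the barrier, while the methyl group should slightly raise it. It expected dispersion attraction between the two molecules to reduce the electronic energy of the transition state. The forecaster concluded with one figure for the barrier and one for each of the two lengths.

Now the calculation. The scale is gas-phase electronic energy, from the separate molecules. The energies and structures are those of the neural network potential OrbMol v2. The potential approximates ωB97M-V/def2-TZVPD. Geometries and energies both include a correction from a small network taught on similar steps at the potential's target DFT level.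

Over the step as drawn, the computation gives a reaction energy that comes to -16.6 kcal/mol between the separated, relaxed molecules of both sides. This step has a 15.8 kcal/mol barrier. The blind guess of 9.0 kcal/mol for the barrier lies 6.8 kcal/mol under the calculated value. The barrier belongs to a single initial conformer.

Next, what the transition state looks like. GFN2-xTB gave the Wiberg bond orders and the charges. Across the two molecules, the substrate has taken up electron density at the transition state, and the methyl vinyl ether has given up electron density at the saddle point.

Inside the ring, the carbon-nitrogen bonds at C9 give C9-N2 with a bond order of 1.17 at the transition state and C9-N11 with a bond order of 1.19. At C4 the other pair gives N6-C4 with a bond order of 1.24 and C4-N5 with a bond order of 1.24. The nitrogen pairs give N2-N6 with a bond order of 1.56 and N5-N11 with a bond order of 1.54. The alkene part has C7-C1 with a bond order of 1.43. The two new bonds show C9-C7 with a bond order of 0.41 and C4-C1 with a bond order of 0.26.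

Lengths now. The carbon pair on the aryl side has C9-C7 measuring 1.55 Å at the path's product end and C9-C7 at 2.00 Å at the saddle. The forecast of 2.08 Å for C9-C7 is 0.08 Å longer than the calculated value. On the methyl side come C4-C1 at 1.56 Å at the end of the path and C4-C1 at 2.19 Å at the transition state. The guess of 2.42 Å for C4-C1 is 0.23 Å longer than the calculated value.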